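`C[N:1]([CH:5]=[O:8])[Si:7](C)(C)C>>C/[N:1]=[CH:5]/[O:8][Si:7](C)(C)C`

`CC[C:5](=[O:8])[N:1](C)[Si:7](C)(C)C>>CC/[C:5]([O:8][Si:7](C)(C)C)=[N:1]\C`

Read from left to right, both reactions drawn here are of one class: each is a 1,3-shift of a silyl group from nitrogen to oxygen.

The core is the same in both reactions: a nitrogen, N1, carries a methyl group and a trimethylsilyl group and is joined to a carbonyl carbon, C5, whose oxygen is O8. Each starting molecule is an amide with silicon on its nitrogen. In both reactions the Si7-O8 bond forms and the Si7-N1 bond breaks. In the same step, N1-C5 rises to a double bond and C5-O8 drops to a single bond. The three methyl groups on Si7 and the methyl group on N1 take no part in these bond changes. The one group that differs sits on C5. In the hydrogen member C5 carries a hydrogen, and the starting molecule is a formamide; in the ethyl member C5 carries an ethyl group, and the starting molecule is a propanamide. C5 stands between N1 and O8: it neither makes nor breaks a bond outright, though both of its bonds to those atoms change order. The varied group stands next to the two atoms that exchange silicon, and its own bond to C5 stays intact. Each product is a silyl imidate that still carries its member's group on C5.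

Electronic energy and the gas phase apply to every barrier here; either member's barrier starts from the reactant at its lowest located minimum; which barrier is the lower is said only for gaps over 1.0 kcal/mol; no structure is optimised anew for either level: the geometries are those of B3LYP-D3(BJ)/def2-SVP.

For the hydrogen member the barrier at B3LYP-D3(BJ)/def2-SVP is 21.4 kcal/mol, for the ethyl member it is 18.3 kcal/mol; the gap is 3.1 kcal/mol, and the lower barrier is the ethyl member's.

At B3LYP-D3(BJ)/def2-TZVP the barrier is 20.9 kcal/mol for the hydrogen member and 17.7 kcal/mol for the ethyl member, a gap of 3.2 kcal/mol with the ethyl member as the lower.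

From B3LYP-D3(BJ)/def2-SVP to B3LYP-D3(BJ)/def2-TZVP the hydrogen member's barrier moves by -0.5 kcal/mol and the ethyl member's by -0.6 kcal/mol; the ethyl member's barrier less the hydrogen member's makes a gap of -3.1 kcal/mol before the change and of -3.2 kcal/mol after, a move of 0.1 kcal/mol.

With 244 pairs of 171 reactions of this class counted, the median size of a barrier's move is 0.5 kcal/mol, that of a gap's move 0.2 kcal/mol; 0.4 kcal/mol or less is the move of eight gaps in ten; of the 162 pairs whose gap is called at B3LYP-D3(BJ)/def2-SVP, the order at B3LYP-D3(BJ)/def2-TZVP is the same in 150, the reverse in none and too close to call in 12; this pair is one of those counted.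

If a further pair of this class is in question, take the gap at B3LYP-D3(BJ)/def2-SVP as the estimate of the gap at B3LYP-D3(BJ)/def2-TZVP, usually to within 0.4 kcal/mol; a barrier by itself moves by 0.5 kcal/mol in the median, at least twice as far as a gap (0.2 kcal/mol); the 0.4 kcal/mol comes from the spread of the gaps' moves and says nothing of the error of either level.

This pair's gap moves by 0.1 kcal/mol, within the allowance of 0.4 kcal/mol; the order of the two holds, with the ethyl member the lower at B3LYP-D3(BJ)/def2-SVP as at B3LYP-D3(BJ)/def2-TZVP.

How often such an estimate holds was counted on some computed cases of the class; for further cases it may hold less often.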